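Start with the drawing: `C[Si](C)(C)[C:6]1=[C:10](Cl)[C:1](=[O:4])[C:3](=[O:5])[O:9]1>>C[Si](C)(C)[C:6]([C:10](Cl)=[C:1]=[O:4])=[O:9].[C-:3]#[O+:5]`. The reactant is a five-membered ring that holds one oxygen atom and two adjacent carbonyl groups. C6 bears the trimethylsilyl group and is bonded to the ring oxygen O9. C10, its double-bond partner, bears the chlorine. C1 and C3 carry the carbonyl oxygens O4 and O5, and C3 is bonded to both C1 and O9. The atoms C3 and O5 are the ones that leave. For that to happen, O9-C3 and C3-C1 must break. On the product side, O9-C6 rises to a double bond, C1-C10 rises to a double bond, C3-O5 rises to a triple bond and C10-C6 drops to a single bond. As drawn, from left to right, this step is a loss of carbon monoxide from a furan-2,3-dione to an alpha-oxoketene.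

What has to be known before any number is trusted? To begin with, where the structures came from. The saddle point and the minima on both sides were optimised at B3LYP-D3(BJ)/def2-SVP in the gas phase, and B3LYP-D3(BJ)/6-31G(d) and ωB97X-D/def2-TZVP are single points on those structures. Two questions stay open. How high is the saddle point above the reactant? And how far does that height depend on the level at which it is read? Barriers are counted from the reactant at its lowest located minimum; unless something else is named they are given in electronic energy, in the gas phase, at B3LYP-D3(BJ)/def2-SVP.

Take the second question ahead of the first, one change at a time. In the first change, the basis set is the one thing that differs. In electronic energy in the gas phase, the change from B3LYP-D3(BJ)/def2-SVP to B3LYP-D3(BJ)/6-31G(d)//B3LYP-D3(BJ)/def2-SVP moves the barrier, counted from the reactant at its lowest located minimum, by 0.4 kcal/mol, which counts as about the same. The second change replaces both the functional and the basis set. In electronic energy in the gas phase, the change from B3LYP-D3(BJ)/def2-SVP to ωB97X-D/def2-TZVP//B3LYP-D3(BJ)/def2-SVP raises the barrier, counted from the reactant at its lowest located minimum, by 3.3 kcal/mol.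

That leaves the heights themselves, taken in the same order and beginning with the level of the optimisation. The computed step carries a 33.1 kcal/mol barrier in electronic energy above the reactant at its lowest located minimum at B3LYP-D3(BJ)/def2-SVP in the gas phase. With the first change, the step carries a 32.7 kcal/mol barrier in electronic energy above the reactant at its lowest located minimum at B3LYP-D3(BJ)/6-31G(d)//B3LYP-D3(BJ)/def2-SVP in the gas phase. With the second change comes a 36.4 kcal/mol barrier in electronic energy above the reactant at its lowest located minimum at ωB97X-D/def2-TZVP//B3LYP-D3(BJ)/def2-SVP in the gas phase.

One more thing has to be known: what separates the reactant from the two products, `C[Si](C)(C)C(=O)C(Cl)=C=O` and `[C-]#[O+]`, once they stand apart from each other. The calculation puts the step as drawn at a reaction energy of 29.2 kcal/mol in electronic energy between the separate, relaxed molecules of the two sides at B3LYP-D3(BJ)/def2-SVP in the gas phase. Next in the same order stands a reaction energy of 29.8 kcal/mol in electronic energy between the separate, relaxed molecules of the two sides at B3LYP-D3(BJ)/6-31G(d)//B3LYP-D3(BJ)/def2-SVP in the gas phase. The third figure for the two sides is a reaction energy of 24.9 kcal/mol in electronic energy between the separate, relaxed molecules of the two sides at ωB97X-D/def2-TZVP//B3LYP-D3(BJ)/def2-SVP in the gas phase.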